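Question: for the addition of `N[NH:7][CH:3]=O` across the carbon-carbon double bond of `N/[CH:6]=[CH:9]\O` to give `N[CH:6]([CH:3]=O)[CH:9](O)[NH:7]N`, describe where on the path each bond changes, where the transition state lies and how high the barrier is.

The reacting atoms form a ring of four: C3, C6, C9 and N7. In the first partner, N7 is bonded to the formyl carbon C3 and carries a hydrogen and an amino group. In the second partner, C6 bears an amino group, C9 bears a hydroxyl group, and the two carbons are joined by a double bond. The product has the formyl group on C6 and the hydrazine nitrogen on C9. Reading the two sides against each other gives the list of changes. C3-C6 forms. N7-C9 forms. N7-C3 breaks. C9-C6 drops to a single bond. The formyl group and the nitrogen that held it are thus placed on neighbouring carbons, and the ring of four exists only in passing.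

Three things are open. Do the two new bonds appear at one time, or one after the other? Where among these changes does the energy reach its top? How high is that top?

Two conventions are needed for the walk along the path. On the energies: unless something else is named, an energy here is an electronic energy at B3LYP-D3(BJ)/def2-SVP in the gas phase, and a barrier is counted from the complex of the two partners. On the bonds: by bond order is meant the Wiberg bond order in the IAO basis, by charge the IAO charge.

Start at the reactant end and look at the two gaps that are to close and at the amide bond that is still in place. The calculation gives that at 1% of the stretch of the path in which the bonds change the electronic energy at B3LYP-D3(BJ)/def2-SVP in the gas phase is 17.4 kcal/mol above the complex of the two partners, with C3-C6 at 2.43 Å (bond order 0.06), N7-C9 at 2.66 Å (0.00), N7-C3 at 1.38 Å (1.16).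

The next thing to look at is the sequence of the two new bonds, read from the carbon end and from the nitrogen end of the ring. Here the calculation finds that along the path N7-C9 lags behind C3-C6. For the bond that has to give way, along the path C3-C6 changes before N7-C3.

Where does the top of the profile lie? According to the calculation, the transition state comes at 33% of the stretch of the path in which the bonds change.

Beyond the top, look again at all three bonds, with attention to the contact between nitrogen and C9. The calculation gives that at 49% of the stretch of the path in which the bonds change the electronic energy at B3LYP-D3(BJ)/def2-SVP in the gas phase is 36.1 kcal/mol above the complex of the two partners, with C3-C6 at 1.62 Å (bond order 0.83), N7-C9 at 2.03 Å (0.49), N7-C3 at 1.60 Å (0.75).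

What remains is the height of the top itself. For the path just followed the calculation gives a barrier of 42.0 kcal/mol in electronic energy above the complex of the two partners at B3LYP-D3(BJ)/def2-SVP in the gas phase. A single-point energy on the same geometries gives a barrier of 43.4 kcal/mol in electronic energy above the complex of the two partners at ωB97M-V/def2-TZVP//B3LYP-D3(BJ)/def2-SVP in the gas phase.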